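`O=c1o[cH:1][cH:6][cH:4][c:8]1C(F)(F)F.C1CC1[C:7]#[CH:5]>>O=C1O[C@H:1]2[CH:6]=[CH:4][C@:8]1(C(F)(F)F)[CH:5]=[C:7]2C1CC1`

`O=c1o[cH:1][cH:6][cH:4][c:8]1F.C1CC1[C:7]#[CH:5]>>O=C1O[C@@H:1]2[CH:6]=[CH:4][C@@:8]1(F)[CH:5]=[C:7]2C1CC1`

As drawn, from left to right, either reaction is a Diels-Alder reaction of a 2-pyrone with an alkyne.

What stays the same in both reactions: the alkyne, the pyrone skeleton and the pair of new bonds. The alkyne is terminal: C5 carries hydrogen, and C7 carries a cyclopropyl ring. The pyrone is an unsaturated lactone with a six-membered ring. Going round that ring from the ring oxygen, one meets C1, C6, C4, C8 and then the carbonyl carbon, which closes back onto the ring oxygen. C1, C6 and C4 each carry hydrogen, and the diene unit runs from C1 through C6 and C4 to C8.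

In the trifluoromethyl member and the fluoro member alike, C8-C5 forms and C1-C7 forms, and no bond breaks as drawn. In the old ring, C8-C4 drops to a single bond, C6-C1 drops to a single bond and C4-C6 rises to a double bond. The alkyne's C5-C7 drops to a double bond.

The one change is the group on C8: a trifluoromethyl group in the trifluoromethyl member, a fluorine atom in the fluoro member. It sits directly on a reacting atom, and that atom also bears the carbonyl carbon as a neighbour.

Each product is a bridged bicyclic lactone with bridgeheads C1 and C8. Three two-atom bridges link them: the carbonyl carbon with the ring oxygen, the alkene C4 and C6, and the alkene C5 and C7 with its cyclopropyl ring on C7.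

Both members' barriers are counted from the separated molecules; the numbers compared are electronic energies in the gas phase; which barrier is the lower is said only for gaps over 1.0 kcal/mol; one set of geometries, from B3LYP-D3(BJ)/def2-SVP, serves both levels.

For the trifluoromethyl member the barrier at B3LYP-D3(BJ)/def2-SVP is 18.2 kcal/mol, for the fluoro member it is 17.4 kcal/mol: 0.8 kcal/mol apart, and so too close to call.

At B3LYP-D3(BJ)/def2-TZVP one finds a barrier of 22.3 kcal/mol for the trifluoromethyl member and of 21.0 kcal/mol for the fluoro member: the fluoro member has the lower barrier, by 1.3 kcal/mol.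

Between B3LYP-D3(BJ)/def2-SVP and B3LYP-D3(BJ)/def2-TZVP the two barriers move by +4.1 kcal/mol (the trifluoromethyl member) and +3.6 kcal/mol (the fluoro member); taken as the fluoro member's barrier less the trifluoromethyl member's, the gap is -0.8 kcal/mol at B3LYP-D3(BJ)/def2-SVP and -1.3 kcal/mol at B3LYP-D3(BJ)/def2-TZVP, a move of 0.5 kcal/mol.

For the 533 pairs counted in this class, which 315 reactions make up, barriers move by 3.7 kcal/mol in the median, gaps by 0.5 kcal/mol, each taken without its sign; in eight of ten pairs the gap moves by 1.0 kcal/mol at most; where the gap is called at B3LYP-D3(BJ)/def2-SVP, in 344 pairs, the order holds at B3LYP-D3(BJ)/def2-TZVP in 296, turns in none and is too close to call in 48; this pair is among those counted.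

When a further pair of the class is taken up, the gap at B3LYP-D3(BJ)/def2-SVP carries over to B3LYP-D3(BJ)/def2-TZVP as it is, within 1.0 kcal/mol in eight cases of ten; a barrier by itself moves by 3.7 kcal/mol in the median, at least twice as far as a gap (0.5 kcal/mol); these numbers leave aside how near either level comes to the truth.

For this pair the gap's move is 0.5 kcal/mol: within the 1.0 kcal/mol that covers eight cases of ten; and an order that cannot be called at B3LYP-D3(BJ)/def2-SVP is called at B3LYP-D3(BJ)/def2-TZVP: the lower barrier is the fluoro member's.

How often such an estimate holds was counted on some computed cases of the class; for further cases it may hold less often.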